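How far along its path does the saddle point of this step lie, and does that go with the other steps of its class: `[CH3:5][OH:3].CC(C)C/[CH:6]=[N:1]/C>>[CH2:5]=[O:3].CC(C)C[CH2:6][NH:1]C`?

Start with what has to be made and broken. H5-C6 forms and H3-N1 forms, while H5-C5 breaks and O3-H3 breaks. As drawn, from left to right, this step is an uncatalysed transfer of two hydrogens from an alcohol to an imine.

Take the left side one molecule at a time. The alcohol, `[CH3:5][OH:3]`, is methanol. Its carbon, C5, carries O3 and three hydrogens, and H5 is the one of these that moves. O3 carries C5 and one hydrogen, H3, which is the other atom that moves. So the alcohol gives up one hydrogen from its carbon and one from its oxygen, and those two atoms are neighbours.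

The imine, `C/[N:1]=[CH:6]/CC(C)C`, has its double bond between C6 and N1. C6 carries one hydrogen and an isobutyl group. That group is joined to C6 by its methylene carbon, and the next carbon along is the branching one, with two methyl groups on it. N1 carries one methyl group and, on the left side, bears no hydrogen.

Now follow the two hydrogens. H5 travels from C5 to C6, and H3 travels from O3 to N1, so each end of the imine double bond takes up one hydrogen. C5-O3 rises to a double bond, and C6-N1 drops to a single bond. C5 bears only hydrogens and O3, so the alcohol brings no carbon group to the reacting atoms. The only carbon groups on the reacting atoms are the isobutyl group on C6 and the methyl group on N1. Only hydrogens cross from one molecule to the other, and no ring stands in any of the four drawn molecules.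

On the right side stand formaldehyde, `[CH2:5]=[O:3]`, whose C5 keeps two hydrogens, and the secondary amine `C[NH:1][CH2:6]CC(C)C`. In the amine, C6 is a methylene carbon that carries the former H5, the hydrogen it already had, the isobutyl group and N1. N1 carries the former H3, the methyl group and C6.

Energies are electronic, at B3LYP-D3(BJ)/def2-SVP in the gas phase, counted from the complex of the two partners; how far a bond has come means the share made of its change in Wiberg bond order between the path's two ends. The barrier comes to 33.7 kcal/mol, the reaction energy to +8.9 kcal/mol. The saddle point in numbers: H5-C6 1.53 Å (bond order 0.33), H3-N1 1.12 Å (bond order 0.63), H5-C5 1.28 Å (bond order 0.60) and O3-H3 1.41 Å (bond order 0.26). The 92 steps of its class, computed alike, have a median of 51% for how far the four forming and breaking bonds have come at the saddle point, and eight of ten lie between 49% and 56%; here it is 52% on the mean: this step lies inside that span. Of these steps the half with a reaction energy of +4.0 kcal/mol or under has its saddle points at a median of 50%, the other half at 54%: in this class the bonds have come less far at the saddle points of the steps with the lower reaction energies; this step is of the half with the higher reaction energies. The 159 classes computed alike, cut in three by their median reaction energies: in the most downhill third (-108.0 kcal/mol to -34.6 kcal/mol) the classes' saddle points lie at a median of 26%, in the middle third at 39%, in the third at the uphill end (-9.5 kcal/mol to +38.3 kcal/mol) at 51%; this step's class, at +4.0 kcal/mol, is of the last third; for related steps textbooks know this direction, the more downhill the earlier the saddle point, as the Hammond postulate. A next step of this step's class has 5 points to allow for around the class's median: eight of ten or more of its steps keep within that; less far the lower that next step's reaction energy.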